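The question: for the step `C[N+:2](C)([CH2:6][CH:4]=[CH2:7])[CH-:8][c:1]1cc(F)cc(F)c1>>C[N:2](C)[C@H:8]([CH2:7][CH:4]=[CH2:6])[c:1]1cc(F)cc(F)c1`, which bonds change, how far has each come at the transition state, and how high is the barrier?

On first sight of the structures the forecaster reasoned that the charge separation of the ylide would collapse into a neutral tertiary amine with a fresh carbon-carbon bond. The forecaster inferred that the step would be strongly downhill and that this would push the transition state toward the reactant side. It judged that the transition state would be early. The forecaster argued that the difluorophenyl ring would delocalise the negative charge on C8 and that the ylide would then be less nucleophilic than an unstabilised one. The barrier was expected to stand above that of a bare ylide for that reason. It reasoned that this stabilisation would only partly offset the intrinsic ease of the step. For the lengths, the forecaster assumed that the ammonium bond would be weak and polarised and that the ylide lone pair would be diffuse. It concluded that C6-N2 would be stretched at the saddle point and that C7-C8 would still be long.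

The step drawn here, read from left to right, is a [2,3]-sigmatropic rearrangement of an allylic sulfonium or ammonium ylide.

The structures fix the atoms involved. C8 carries the difluorophenyl ring and is bonded to N2, which also holds two methyl groups and the allyl chain through C6. In that chain C4 is bonded singly to C6 and doubly to the terminal carbon C7. Reading across the arrow, C7-C8 forms, C6-N2 breaks, C7-C4 drops to a single bond and C4-C6 rises to a double bond. The formal charges on N2 and C8 are gone in the product, a tertiary amine with N2 on C8.

Energies come next. Unless something else is named, barriers are counted from the reactant at its lowest located minimum and given in electronic energy, in the gas phase, at ωB97M-V/def2-TZVP//B3LYP-D3(BJ)/def2-SVP. The calculation gives a barrier of 6.1 kcal/mol in electronic energy above the reactant at its lowest located minimum at ωB97M-V/def2-TZVP//B3LYP-D3(BJ)/def2-SVP in the gas phase. The blind forecast of 13.0 kcal/mol for the barrier in electronic energy above the reactant at its lowest located minimum at ωB97M-V/def2-TZVP//B3LYP-D3(BJ)/def2-SVP in the gas phase lies 6.9 kcal/mol over the calculated value. For the whole step the balance is a reaction energy of -53.6 kcal/mol in electronic energy between the reactant and the product, each at its lowest located minimum at ωB97M-V/def2-TZVP//B3LYP-D3(BJ)/def2-SVP in the gas phase.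

The saddle point itself is a true one, with a single imaginary frequency of 294i cm-1. The bond to nitrogen stands at a C6-N2 distance of 1.58 Å at the reactant end of the path, and the optimised saddle point has a C6-N2 distance of 1.82 Å at the transition state. The forecast of 2.05 Å for C6-N2 is 0.23 Å longer than the calculated value. For the new bond, the path ends with a C7-C8 distance of 1.55 Å at the product end of the path, and the saddle point has a C7-C8 distance of 3.01 Å at the transition state. The forecast of 2.35 Å for C7-C8 is 0.66 Å shorter than the calculated value.

Bond orders and charges complete the description. By bond order is meant the Wiberg bond order in the IAO basis, by charge the IAO charge, at B3LYP-D3(BJ)/def2-SVP. The two bonds named in the drawing have a C7-C8 bond order of 0.11 at the transition state and a C6-N2 bond order of 0.60. The allyl chain carries a C4-C6 bond order of 1.17 beside a C7-C4 bond order of 1.79. The link from C8 to the ring stands at a C8-C1 bond order of 1.28. The ylide carbon has -0.36 e on C8 at the reactant end of the path and -0.28 e on C8 at the transition state. Its neighbour carries 0.09 e on N2 at the reactant end of the path and 0.05 e on N2 at the transition state.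

How far have the two bonds come? C7-C8 has covered 8% of the way to its product bond order, and C6-N2 has covered 29% of the way to its product bond order. The two forming and breaking bonds have made 18% of their change in bond order on average, with a synchronicity of 0.41 at the transition state. Along the path the bonds change in one stage. Along the path C6-N2 changes before C7-C8. Of the stretching of the two forming and breaking bonds in the imaginary mode, C6-N2 makes up 97%. The blind forecast that the transition state would be early holds: the saddle point is early.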